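In `CS(=O)(=O)[C:9](C)=[CH2:2].FC(F)(F)[C:8](=[O:3])[O:6][OH:10]>>CS(=O)(=O)[C@@:9]1(C)[CH2:2][O:10]1.FC(F)(F)[C:8]([OH:3])=[O:6]`, the alkene carbon C9 carries a methyl group and a methylsulfonyl group, whose sulfur is bonded directly to C9 and bears two oxygens and a methyl group of its own, and the other alkene carbon, C2, is a methylene end. As drawn, from left to right, this step is an epoxidation of an alkene by a peracid (the Prilezhaev reaction). On the left stand the vinyl sulfone `[CH2:2]=[C:9](C)S(C)(=O)=O` and trifluoroperacetic acid `[O:3]=[C:8]([O:6][OH:10])C(F)(F)F`; on the right stand the epoxide `C[C@:9]1(S(C)(=O)=O)[CH2:2][O:10]1` and trifluoroacetic acid `[O:6]=[C:8]([OH:3])C(F)(F)F`. The epoxide has a three-membered ring. In the peracid, C8 carries the trifluoromethyl group, a double bond to O3 and a single bond to O6, and O6 is joined through a single bond to O10, which bears H10. O10 leaves O6 and passes to the alkene carbons: O10-O6 breaks, and C2-O10 and C9-O10 form. C2-C9 drops to a single bond. In the product ring, C9 holds four different substituents, namely the methyl group, the methylsulfonyl group, C2 and O10, and it is drawn as a stereocentre of one configuration. H10 leaves O10 and passes to O3: O10-H10 breaks and H10-O3 forms. C8-O3 drops to a single bond, and O6-C8 rises to a double bond. In the product acid, O3 is the hydroxyl oxygen and O6 the carbonyl oxygen. The comparison is of electronic energies in the gas phase; a reaction energy is the difference between the separate, relaxed molecules of the two sides; both levels are run on one set of geometries, from B3LYP-D3(BJ)/def2-SVP. For this step the calculation gives a reaction energy of -52.2 kcal/mol at B3LYP-D3(BJ)/def2-SVP and of -48.6 kcal/mol at B3LYP-D3(BJ)/def2-TZVP: a shift of +3.6 kcal/mol. For this class (503 counted steps), the median shift is +2.8 kcal/mol and eight of ten fall between +2.3 kcal/mol and +3.4 kcal/mol; among those counted, this step lies over that span. Given a further step of the class, its reaction energy at B3LYP-D3(BJ)/def2-SVP plus 2.8 kcal/mol stands for the one at B3LYP-D3(BJ)/def2-TZVP, usually to within 0.6 kcal/mol, that span's farthest reach from its median; it is the shift's spread that the margin measures: how near either level comes to the true value is another matter. On this step: -52.2 kcal/mol plus 2.8 kcal/mol gives -49.4 kcal/mol; the value computed at B3LYP-D3(BJ)/def2-TZVP is -48.6 kcal/mol, 0.8 kcal/mol away, outside the margin.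

How often such an estimate holds was counted on some computed cases of the class; for further cases it may hold less often.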